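A: Both paths start from one skeleton, `CO[C@@:5]1(c2ccncc2)[CH:4]=[CH:2][C:3]1=O`. It is a four-membered ring of C3, C2, C4 and C5. C3 carries the ketone oxygen, C5 carries a methoxy group and a pyridine ring, and C2 and C4 each carry a hydrogen and share the ring's double bond.

B: Is the starting ring drawn identically on both paths?

A: The connections are identical. The two drawings, `CO[C@@:5]1(c2ccncc2)[CH:4]=[CH:2][C:3]1=O` and `CO[C@:5]1(c2ccncc2)[CH:4]=[CH:2][C:3]1=O`, differ in the handedness at C5. They are mirror images, and either enantiomer can take either path.

B: What has to change in the bonds?

A: One bond breaks, C3-C5, and the ring opens. C4-C5 rises to a double bond. C2-C4 drops to a single bond. C3-C2 rises to a double bond. The list is the same on both paths, and the open chain ends in a ketene. C3 becomes the central carbon of that ketene, and C5 becomes an alkene carbon that still carries the methoxy group and the pyridine ring.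

B: With one list of bonds, where is the fork?

A: It lies in the name of the new alkene. The first path is `CO[C@@:5]1(c2ccncc2)[CH:4]=[CH:2][C:3]1=O>>CO/[C:5](c1ccncc1)=[CH:4]/[CH:2]=[C:3]=O`, the E-alkene path. The second is `CO[C@:5]1(c2ccncc2)[CH:4]=[CH:2][C:3]1=O>>CO/[C:5](c1ccncc1)=[CH:4]\[CH:2]=[C:3]=O`, the Z-alkene path. In the E-alkene product, the methoxy group on C5 and the atom C2 on C4 stand on opposite sides of C4-C5. In the Z-alkene product, they stand on the same side.

B: That gives me four questions. Where on the way from ring to chain does each transition state lie? Do the two saddle points differ at the breaking bond? How high is each barrier from the common zero? And how do the two open chains compare in energy?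

A: Start with the saddle points, and with the terms for describing them: bond orders are Wiberg bond orders in the IAO basis and charges are IAO charges, at B3LYP-D3(BJ)/def2-SVP. Along the way from ring to chain, the transition state is late in both paths.

B: And the breaking bond, with the charges on its two carbons?

A: The two paths are about the same in the C3-C5 distance, the charge on C3 and the charge on C5, all at the transition state.

B: Then we turn to energies. On what footing do they stand?

A: What follows is electronic energy at ωB97M-V/def2-TZVP on geometries from B3LYP-D3(BJ)/def2-SVP in the gas phase wherever nothing else is named, with each barrier counted from the minimum at the reactant end of the path.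

B: How high are the two barriers?

A: From the Z-alkene path to the E-alkene path the barrier in electronic energy above the minimum at the reactant end of the path at ωB97M-V/def2-TZVP//B3LYP-D3(BJ)/def2-SVP in the gas phase goes down by 7.4 kcal/mol, from 32.4 kcal/mol to 25.0 kcal/mol.

B: What is the verdict on the fork?

A: The E-alkene path is favoured over the Z-alkene path, of the paths computed.

B: Now the far ends of the two paths, the open chains measured against the ring. What does the calculation have there?

A: The reaction energy in electronic energy between the minima at the two ends of the path at ωB97M-V/def2-TZVP//B3LYP-D3(BJ)/def2-SVP in the gas phase on the E-alkene path, -5.1 kcal/mol, is higher than that on the Z-alkene path, -9.1 kcal/mol.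

B: The geometries came with barriers of their own. What does the E-alkene path come to there?

A: It has a barrier of 19.8 kcal/mol in electronic energy above the minimum at the reactant end of the path at B3LYP-D3(BJ)/def2-SVP in the gas phase on the E-alkene path.

B: And the Z-alkene path?

A: It has a barrier of 26.0 kcal/mol in electronic energy above the minimum at the reactant end of the path at B3LYP-D3(BJ)/def2-SVP in the gas phase on the Z-alkene path.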